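The forecaster could see the two structures, the bonds that change, the level and the medium, but it could see no number of the calculation.

The step on the page is `Br[C:2]([CH:9]=[CH2:6])=[CH2:8].FC(F)(F)c1ccc(C[CH:5]=[O:3])cc1>>FC(F)(F)c1ccc(C[C@@H:5]2[CH2:8][C:2](Br)=[CH:9][CH2:6][O:3]2)cc1`.

The step drawn here, read from left to right, is a hetero-Diels-Alder reaction of a diene with a heterodienophile.

Partner A is `[CH2:6]=[CH:9][C:2](=[CH2:8])Br`, which bears C2, C6, C8 and C9, and partner B is `[O:3]=[CH:5]Cc1ccc(C(F)(F)F)cc1`, which bears O3 and C5. C2 carries the bromine, and C5 carries the methylene group that leads to the benzene ring with its trifluoromethyl group. Two bonds form, C8-C5 and C6-O3, and a six-membered ring closes through O3, C5, C8, C2, C9 and C6. C2-C9 rises to a double bond, while C8-C2, C9-C6 and C5-O3 each drop to a single bond.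

How long would the two new bonds be at the saddle point? The forecaster pictured the diene giving from its occupied pi system into the empty pi-star orbital of the carbonyl. It reasoned that this orbital had its largest lobe on C5. It reasoned that the bromine on C2 would concentrate occupied-orbital amplitude at C8. It concluded that C8-C5 should be considerably more developed than C6-O3. It guessed one length for each bond, with C6-O3 clearly the longer.

How would the saddle point look as a whole? The forecaster pictured moderately stretched bonds and a partially flattened diene, and it judged the transition state central.

And what would the climb be? The forecaster reasoned that nothing activated the carbonyl. It reasoned that no acid was present and that the diene carried no strongly donating group. It argued that bringing two molecules together would cost a large entropic penalty, so the free-energy barrier should lie well above the electronic one. It guessed a single figure for that free-energy barrier.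

Now the calculation, and the lengths. Its saddle point lies on the endo path, and there the reacting atoms form a ring of six atoms. The optimised structure has a C8-C5 distance of 2.01 Å at the transition state. The forecast of 2.10 Å for C8-C5 is 0.09 Å longer than the calculated value and counts as a hit. For the other new bond it has a C6-O3 distance of 2.08 Å. The forecast of 2.30 Å for C6-O3 is 0.22 Å longer than the calculated value. For comparison, the closed ring has a C8-C5 distance of 1.54 Å at the product end of the path and a C6-O3 distance of 1.41 Å.

How far have the bonds come at that point? Here by bond order is meant the Wiberg bond order in the IAO basis, by charge the IAO charge, at B3LYP-D3(BJ)/def2-SVP. The saddle point carries a C8-C5 bond order of 0.49 at the transition state and a C6-O3 bond order of 0.33. Inside partner A stand a C2-C9 bond order of 1.38, a C8-C2 bond order of 1.38 and a C9-C6 bond order of 1.50, and the carbonyl of partner B has a C5-O3 bond order of 1.44. C8-C5 stands at 50% of its change in bond order, and C6-O3 stands at 33% of its change in bond order. C8-C5 is further along than C6-O3 at the transition state. On average the two forming bonds stand at 42% of their change in bond order at the transition state, and the structure has a synchronicity of 0.79 at the transition state. Along the path the bonds change in one stage. The blind forecast that the transition state would be central holds: the saddle point is central.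

Which way has charge moved between the partners? Partner A has given up 0.21 e of charge at the transition state, and partner B has taken up 0.21 e of charge at the transition state. For the carbonyl carbon the path runs from C5 with a charge of 0.28 e at the reactant end of the path to C5 with a charge of 0.18 e at the transition state. For the oxygen it runs from O3 with a charge of -0.38 e at the reactant end of the path to O3 with a charge of -0.46 e at the transition state.

What does the climb cost? Throughout this text, unless something else is named, barriers are counted from the separated molecules and given in free energy (harmonic, 1 atm), in the gas phase, at ωB97M-V/def2-TZVP//B3LYP-D3(BJ)/def2-SVP. The account begins with the change of shape: the electronic distortion energy of partner B at B3LYP-D3(BJ)/def2-SVP in the gas phase, 15.3 kcal/mol, is smaller than that of partner A, 27.0 kcal/mol. In the balance at the saddle point, the 27.0 kcal/mol of electronic energy to distort partner A, the 15.3 kcal/mol of electronic energy to distort partner B and the electronic interaction energy of -25.2 kcal/mol between them add up to the barrier of 17.1 kcal/mol in electronic energy above the separated molecules at B3LYP-D3(BJ)/def2-SVP in the gas phase. The step as a whole comes with a -9.1 kcal/mol reaction energy at ωB97M-V/def2-TZVP//B3LYP-D3(BJ)/def2-SVP in the gas phase, in free energy (harmonic, 1 atm), between the separate, relaxed molecules of the two sides.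

How high, then, is the saddle point in free energy? One set of structures, the saddle point and the minima on both sides as optimised at B3LYP-D3(BJ)/def2-SVP, gives a barrier in free energy (harmonic, 1 atm) above the separated molecules in the gas phase of 34.0 kcal/mol at B3LYP-D3(BJ)/def2-SVP, 45.4 kcal/mol at B3LYP/6-31G(d), 35.9 kcal/mol at PBE0-D3(BJ)/def2-TZVP, 37.6 kcal/mol at ωB97X-D/def2-SVP and 41.1 kcal/mol at ωB97M-V/def2-TZVP. The blind forecast of 34.0 kcal/mol for the barrier in free energy (harmonic, 1 atm) above the separated molecules at ωB97M-V/def2-TZVP//B3LYP-D3(BJ)/def2-SVP in the gas phase lies 7.1 kcal/mol under the calculated value.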